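The bonds to be made and broken carry their atom labels in the reaction as drawn: `[BH3-:8][NH3+:5].C[Si](C)(C)C[CH:2]=[O:4]>>[BH2:8][NH2:5].C[Si](C)(C)C[CH2:2][OH:4]`. As drawn, from left to right, this step is a transfer of two hydrogens from an amine borane to a carbonyl group.

Two bonds form, H5-O4 and H8-C2, and two bonds break, H5-N5 and B8-H8. The amine borane is ammonia borane, a molecule with two heavy atoms, B8 and N5, joined by a single bond. B8 bears three hydrogens, H8 among them, and a formal negative charge. N5 bears three hydrogens, H5 among them, and a formal positive charge. The two hydrogens that change partners therefore stand on different atoms of the borane: H5 on nitrogen and H8 on boron.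

The other reactant is an aldehyde. Its carbonyl carbon C2 bears one hydrogen, a double bond to O4 and a methylene group. That methylene group is joined to a silicon atom carrying three methyl groups, which places the silicon two bonds from C2. O4 is bonded to C2 alone and bears no hydrogen.

Across the step, H5 passes from N5 to O4, and H8 passes from B8 to C2. C2-O4 drops to a single bond. One product is aminoborane, in which B8 and N5 each bear two hydrogens and are formally neutral. The other product is a primary alcohol that keeps its silicon-bearing chain: C2 now bears two hydrogens, the former H8 among them, and O4 bears the former H5.

On geometries from B3LYP-D3(BJ)/def2-SVP throughout: electronic energies in the gas phase, with barriers from the complex of the two partners. From the separated molecules this step's barrier at B3LYP-D3(BJ)/def2-SVP reads 0.2 kcal/mol; they first bind to a complex 16.2 kcal/mol below them, and from that complex the barriers here are counted. Keep basis-set superposition in mind: with a double-zeta basis, partners that sit close use each other's basis functions, so the complex and the saddle point both come out a few kcal/mol too low relative to the separated molecules. At B3LYP-D3(BJ)/def2-SVP this step's barrier is 16.4 kcal/mol, at B3LYP-D3(BJ)/def2-TZVP 17.5 kcal/mol: a move by +1.1 kcal/mol. Among the 155 steps of its class computed alike the median move is +1.4 kcal/mol; between +0.7 kcal/mol and +1.9 kcal/mol lie eight of ten: this step lies inside that span. The barrier at B3LYP-D3(BJ)/def2-SVP with the class's median added came within 0.7 kcal/mol of the barrier at B3LYP-D3(BJ)/def2-TZVP in eight of ten or more of these steps: allow for as much on a next step of the class. This step's own sum, 17.8 kcal/mol, misses its barrier at B3LYP-D3(BJ)/def2-TZVP by 0.3 kcal/mol: within the allowance; with nothing added the two barriers lie 1.1 kcal/mol apart; this step is itself among the 155 steps counted.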